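The forecaster could see the structures of the two reactants and of the product, the bonds that change, the level and the medium; it could see no number of the calculation. The reaction as drawn is `CC[C:6]#[N+:3][CH2-:2].COc1ccc([C:8]#[CH:4])cc1>>CC[C:6]1=[N:3][CH2:2][CH:4]=[C:8]1c1ccc(OC)cc1`. As drawn, from left to right, this step is a 1,3-dipolar cycloaddition of a nitrile ylide to an alkyne. Partner A is `[CH2-:2][N+:3]#[C:6]CC`, which bears C2, N3 and C6, and partner B is `[CH:4]#[C:8]c1ccc(OC)cc1`, which bears C4 and C8. In the drawing of partner A, C2 is a methylene end with a formal negative charge, N3 carries a formal positive charge, and C6 bears the ethyl group. In partner B, C4 is the terminal carbon with its hydrogen, and C8 bears the aryl ring with the methoxy group. C4 and C8 are joined there by a triple bond. C2-C4 and C6-C8 are the new bonds of the drawn product, both formed in the same step. The product is drawn with a five-membered ring that contains one nitrogen atom. In that ring C4 and C8 are joined by a double bond, and so are C6 and N3.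

The forecaster reasoned that partner A would be a highly nucleophilic dipole. It reasoned that the highest occupied orbital of partner A would be high-lying, with its largest coefficient on C2, but it probably mistook the end, since in such a nitrile ylide that coefficient usually lies on the nitrile carbon, C6. On its own premise, the forecaster judged the terminal carbon C4 to be the natural partner for C2. It reasoned that the aryl group and the methoxy donor would make C8 the less electrophilic end. The forecaster expected C8 to lag and to bond to C6 later along the path. It therefore expected a short C2-C4 and a long C6-C8 at the transition state. The forecaster reasoned that the triple bonds would bend easily and that slight distortion would suffice before the orbital interaction took over. The forecaster judged the alkyne to be only modestly activated, and the forecaster inferred the height of the barrier from these points. The forecaster pictured both forming bonds as still long and the fragments as slightly bent, and it reasoned that the transition state would be early.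

The calculation locates a saddle point with a single imaginary frequency of 337i cm-1. Along the path the bonds change in one stage. The product end gives the yardstick, with C6-C8 measuring 1.50 Å at the product end of the path and C2-C4 measuring 1.50 Å. Back on the saddle, the optimised structure has C6-C8 measuring 2.47 Å at the transition state. The forecast of 2.70 Å for C6-C8 came out 0.23 Å too long. The other new bond stands at C2-C4 measuring 2.49 Å. The forecast of 2.20 Å for C2-C4 came out 0.29 Å too short.

The energies come next. The level is M06-2X/def2-TZVP//B3LYP-D3(BJ)/def2-SVP in the gas phase, the energies are given in electronic energy and a barrier is counted from the separated molecules, unless something else is named. The climb can be split into what each partner pays and what the two regain on contact. The 10.6 kcal/mol of electronic energy to distort partner A, the 5.4 kcal/mol of electronic energy to distort partner B and the electronic interaction energy of -10.8 kcal/mol between them add up to the barrier of 5.2 kcal/mol in electronic energy above the separated molecules at B3LYP-D3(BJ)/def2-SVP in the gas phase. Next comes the height of the barrier with each method. The barrier in electronic energy above the separated molecules in the gas phase, always with the saddle point and the minima on both sides as optimised at B3LYP-D3(BJ)/def2-SVP, comes to 5.2 kcal/mol at B3LYP-D3(BJ)/def2-SVP, 6.4 kcal/mol at M06-2X/6-31G(d), 7.9 kcal/mol at ωB97M-V/def2-TZVP, 9.0 kcal/mol at ωB97X-D/def2-TZVP and 8.5 kcal/mol at M06-2X/def2-TZVP. The blind forecast of 11.5 kcal/mol for the barrier in electronic energy above the separated molecules at M06-2X/def2-TZVP//B3LYP-D3(BJ)/def2-SVP in the gas phase came out 3.0 kcal/mol too high. Beyond the barrier lies the product, with a reaction energy of -90.5 kcal/mol at M06-2X/def2-TZVP//B3LYP-D3(BJ)/def2-SVP in the gas phase, in electronic energy, between the separate, relaxed molecules of the two sides.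

The flow of charge remains, starting from the orbitals of the separated partners. The gap from the HOMO of partner A to the LUMO of partner B at B3LYP-D3(BJ)/def2-SVP, 4.6 eV, is smaller than the gap from the HOMO of partner B to the LUMO of partner A at B3LYP-D3(BJ)/def2-SVP, 5.9 eV. The charges are IAO charges and the bond orders are of Wiberg's kind, in the IAO basis, at B3LYP-D3(BJ)/def2-SVP. Partner A has given up 0.14 e of charge at the transition state, and partner B has taken up 0.14 e of charge at the transition state. How far have the new bonds come? The structure has C6-C8 with a bond order of 0.17 at the transition state and C2-C4 with a bond order of 0.22. The two forming bonds have made 18% of their change in bond order on average. The blind forecast that the transition state would be early holds: the transition state is early.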